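`C[C:1](=[O:4])[N:3](C)[SiH2:9]c1ccc([N+](=O)[O-])cc1`

At the reactant end of the path, the silicon atom Si9 is bonded to the nitrogen atom N3, and the oxygen atom O4 is bonded to the carbon atom C1 alone. The whole change is written as `C[C:1](=[O:4])[N:3](C)[SiH2:9]c1ccc([N+](=O)[O-])cc1>>C/[C:1]([O:4][SiH2:9]c1ccc([N+](=O)[O-])cc1)=[N:3]\C`. In the reactant, N3 carries three groups: a methyl group, the acyl carbon C1 and the silyl group. C1 also holds a methyl group, and its double bond goes to O4. Si9 bears two hydrogens and a benzene ring, and that ring has a nitro group para to silicon. The ring and the two hydrogens stay on Si9 on the right-hand side of the equation, where silicon is attached to O4 and N3 keeps its methyl group and C1. The step drawn here, read from left to right, is a 1,3-shift of a silyl group from nitrogen to oxygen.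

Read from the two structures, Si9-O4 forms and Si9-N3 breaks. In the same step, C1-O4 drops to a single bond and N3-C1 rises to a double bond. On the left, O4 has one neighbour and N3 has three; on the right, each has two. The methyl groups, the ring and the nitro group keep their bonds on both sides of the equation, and the atoms Si9, N3, C1 and O4 carry the reaction.

What follows is electronic energy at B3LYP-D3(BJ)/def2-SVP in the gas phase, with each barrier counted from the minimum at the reactant end of the path, wherever nothing else is named. Bond orders are Wiberg bond orders in the IAO basis.

At what place on the way from the nitrogen-bound to the oxygen-bound silyl group does the transition state lie? The transition state lies at 51% of the stretch of the path in which the bonds change. How far have the two bonds at silicon changed on average at the transition state? At the transition state the two forming and breaking bonds stand, on average, at 55% of their change in bond order; under 40% counts as early and over 60% as late, so it is central; the per cent of the stretch measures something else, the place on the way. Si9-O4 and Si9-N3 are the bonds to look at near this place. The point at 50% of the stretch of the path in which the bonds change has an electronic energy at B3LYP-D3(BJ)/def2-SVP in the gas phase of 13.7 kcal/mol above the minimum at the reactant end of the path, with 1.91 Å for Si9-O4 (bond order 0.46), 2.03 Å for Si9-N3 (0.46).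

How high is the climb from the reactant end to the transition state? The calculation gives a 13.6 kcal/mol barrier in electronic energy above the minimum at the reactant end of the path at B3LYP-D3(BJ)/def2-SVP in the gas phase. Beside it stands an 11.3 kcal/mol barrier in electronic energy above the minimum at the reactant end of the path at ωB97M-V/def2-TZVP//B3LYP-D3(BJ)/def2-SVP in the gas phase. The path runs in one stage.

Beyond the transition state, Si9-O4 and Si9-N3 remain the bonds to look at. The point at 98% of the stretch of the path in which the bonds change has an electronic energy at B3LYP-D3(BJ)/def2-SVP in the gas phase of 7.9 kcal/mol above the minimum at the reactant end of the path, with 1.73 Å for Si9-O4 (bond order 0.70), 2.53 Å for Si9-N3 (0.13). At 98% of that stretch the path is not yet at its end: the energy there lies 2.3 kcal/mol above the minimum at the product end of the path. The step has a 5.6 kcal/mol reaction energy in electronic energy between the minima at the two ends of the path at B3LYP-D3(BJ)/def2-SVP in the gas phase.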